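`C[CH:2]([OH:6])[CH:7](O)[CH:4]=O`

Two bonds form, C2-C4 and C7-O6, and two break, C7-C4 and C2-O6, in `C[CH:2]([OH:6])[CH:7](O)[CH:4]=O>>C[CH:2]([CH:4]=O)[CH:7](O)[OH:6]`. Reading the drawing: C2 carries a methyl group and the hydroxyl oxygen O6, while its neighbour C7 carries a second hydroxyl group and the formyl carbon C4. The bond between C2 and C7 is on neither list, and the methyl group and the second hydroxyl group stay where they are. So the hydroxyl group on C2 and the formyl group on C7 trade places across that central bond, and C7 ends up holding two hydroxyl groups. C2, C4, C7 and O6 are the reacting atoms, and at the transition state they form a ring of four atoms.

Questions to keep in mind. Do the two groups cross in a single event, or does an intermediate lie between the two structures? Does one group let go while the other stays bound? Where does the charge sit while the oxygen is in transit? And what does such a swap cost?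

A convention for these notes: by bond order is meant the Wiberg bond order in the IAO basis, by charge the IAO charge.

Geometry comes next. The two bonds that must go start out with a C7-C4 distance of 1.52 Å at the reactant end of the path and a C2-O6 distance of 1.41 Å. The two new bonds end up with a C2-C4 distance of 1.52 Å at the product end of the path and a C7-O6 distance of 1.40 Å. Between these ends lies the saddle point, and the optimised structure there has 2.26 Å for C2-C4 and 2.09 Å for C7-O6 and 2.31 Å for C7-C4 and 2.01 Å for C2-O6 at the transition state.

How far has each bond come? On the breaking side, C7-C4 stands at 78% of its change in bond order, and C2-O6 stands at 69% of its change in bond order. On the forming side, C2-C4 stands at 27% of its change in bond order, and C7-O6 stands at 24% of its change in bond order. Where does that place the saddle point between the two ends? Here on average the four forming and breaking bonds stand at 50% of their change in bond order, and this is a central transition state.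

Now the sequence of events. The path has a single stage. Within that stage, along the path C7-C4 changes before C2-C4, and along the path C2-O6 changes before C7-O6. For the two new bonds, along the path C2-C4 and C7-O6 change together.

Next, the charge on the travelling oxygen. The calculation has a charge of -0.54 e on O6 at the reactant end of the path and a charge of -0.73 e on O6 at the transition state. For C7, the carbon receiving that oxygen, the values are a charge of 0.03 e on C7 at the reactant end of the path and a charge of 0.21 e on C7 at the transition state.

That leaves the energy. From here on, what follows is electronic energy at B3LYP-D3(BJ)/def2-SVP in the gas phase wherever nothing else is named, with each barrier counted from the minimum at the reactant end of the path. How high is the climb to this saddle point? The calculation arrives at a barrier in electronic energy above the minimum at the reactant end of the path at B3LYP-D3(BJ)/def2-SVP in the gas phase that comes to 97.7 kcal/mol. And where does the step end? It closes with a -7.8 kcal/mol reaction energy in electronic energy between the minima at the two ends of the path at B3LYP-D3(BJ)/def2-SVP in the gas phase.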